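`CO/[C:9]([CH3:1])=[CH:4]/[C:7](C)=[O:5]>>CO[C:9](=[CH2:1])/[CH:4]=[C:7](/C)[OH:5]`

`COC(=O)c1ccc(/[C:9]([CH3:1])=[CH:4]/[C:7](C)=[O:5])cc1>>COC(=O)c1ccc([C:9](=[CH2:1])/[CH:4]=[C:7](/C)[OH:5])cc1`

The two reactions shown share their class: either one, taken from left to right as drawn, is a [1,5] sigmatropic shift of hydrogen from a methyl group, cis to the carbonyl group, to the oxygen of an enone or enal, giving a dienol.

The single change between the two structures is the group on C9: a methoxy group in the methoxy member, a 4-(methoxycarbonyl)phenyl group in the 4-(methoxycarbonyl)phenyl member. On the left-hand side of each reaction stands the enone, with C1 as a methyl carbon on C9, an alkene between C9 and C4, and a carbonyl group between C7 and O5. On the right-hand side stands the dienol, with C1 as a methylene end on C9 and O5 as a hydroxyl oxygen on C7. For both reactions the changes between the two sides are the same. The right-hand side has the H1-O5 bond, and the H1-C1 bond is gone. C1-C9 rises to a double bond, and so does C4-C7. C9-C4 drops to a single bond, and so does C7-O5. On both sides the varied group is bonded directly to C9, an atom whose bonds change, and it stands next to C1 and C4. In the methoxy member the oxygen of the group is the atom on C9, and the methyl carbon of the group is bonded to that oxygen. In the 4-(methoxycarbonyl)phenyl member a carbon of the benzene ring is the atom on C9, and the ester group stands further off, on the ring carbon para to it.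

A reaction energy is, for both members, the difference between the reactant and the product, each at its lowest located minimum, left-hand side subtracted from right-hand side; at neither level is a structure relaxed again: reactants and products stand as optimised at B3LYP-D3(BJ)/def2-SVP; which member has the lower, that is the more negative, reaction energy is said only for differences above 1.0 kcal/mol; neither the kind of energy nor the medium changes: each number is an electronic reaction energy in the gas phase.

The reaction energies at B3LYP-D3(BJ)/def2-SVP are 9.4 kcal/mol (the methoxy member) and 9.8 kcal/mol (the 4-(methoxycarbonyl)phenyl member): too close to call, the difference being 0.4 kcal/mol.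

For the reaction energy at ωB97M-V/def2-TZVP the calculation returns 10.3 kcal/mol for the methoxy member and 9.1 kcal/mol for the 4-(methoxycarbonyl)phenyl member: a difference of 1.2 kcal/mol, and the 4-(methoxycarbonyl)phenyl member lies lower.

The difference, the 4-(methoxycarbonyl)phenyl member's reaction energy less the methoxy member's, is what a formal exchange would cost or give: the 4-(methoxycarbonyl)phenyl member's reaction forwards together with the methoxy member's backwards.

From B3LYP-D3(BJ)/def2-SVP to ωB97M-V/def2-TZVP, +0.9 kcal/mol is the shift of the methoxy member's reaction energy and -0.7 kcal/mol that of the 4-(methoxycarbonyl)phenyl member's: the difference goes from +0.4 kcal/mol to -1.2 kcal/mol, a change of 1.6 kcal/mol.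

Within the class (148 counted pairs from 120 reactions), a pair's difference changes by a median of 0.6 kcal/mol, against 0.8 kcal/mol for a reaction energy alone, both as sizes; in eight pairs out of ten the change is 1.2 kcal/mol or less; a lower member is named at B3LYP-D3(BJ)/def2-SVP in 89 pairs; at ωB97M-V/def2-TZVP that member stays lower in 65, gives way in 1, and the call is too close in 23; this pair is one of the pairs counted for the class.

In the case of one more pair from this class, the difference at B3LYP-D3(BJ)/def2-SVP is kept as the estimate at ωB97M-V/def2-TZVP, with 1.2 kcal/mol either way covering eight cases out of ten; the lower member stays the lower in 65 of 89 pairs that can be ranked; single reaction energies are shifted more, but less than twice as much: 0.8 kcal/mol against 0.6 kcal/mol in the median; the accuracy of either level is not what these counts test.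

For this pair the rule is off by 1.6 kcal/mol, a miss outside the 1.2 kcal/mol that covers eight pairs in ten; and a ranking is possible at ωB97M-V/def2-TZVP (the 4-(methoxycarbonyl)phenyl member lower) but not at B3LYP-D3(BJ)/def2-SVP.

How often such an estimate holds was counted on some computed cases of the class; for further cases it may hold less often.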